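`c1ccc(C[C:1]2=[CH:2][CH:8]=[CH:6][C@@H:7]2[SiH3:5])cc1`

I start with the drawing. A benzyl group sits on C1. A silyl group sits on C7, the one saturated ring carbon, and C7 is bonded to C1 and C6. The ring has five carbons. Here is the step: `c1ccc(C[C:1]2=[CH:2][CH:8]=[CH:6][C@@H:7]2[SiH3:5])cc1>>c1ccc(C[C:1]2=[CH:7][C@@H:6]([SiH3:5])[CH:8]=[CH:2]2)cc1`.

I commit to the bond list. Si5-C7 breaks. Si5-C6 forms. C7-C1 rises to a double bond. C8-C2 rises to a double bond. C6-C8 drops to a single bond. C2-C1 drops to a single bond.

The step drawn here, read from left to right, is a [1,5]-sigmatropic shift of a silyl group around a cyclopentadiene ring.

How high should the climb be? The forecaster pictured silicon partly bonded to C7 and C6 at the saddle point. It expected the five ring carbons to share a delocalized system there. The forecaster reasoned that long and polarizable silicon bonds should suit such a bridge. It thought that empty silicon orbitals could accept electron density from the ring. It expected a much lower cost than for a hydrogen or carbon shift on the same ring.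

And the two ends? The forecaster reasoned that the benzyl group should matter for the reaction energy. It argued that silyl and benzyl on neighbouring carbons should cost the reactant some energy. The forecaster expected relief in the product with silicon one carbon further from the benzyl group. It also thought that benzyl should sit more comfortably on an internal diene carbon. It concluded that the product should lie slightly below the reactant.

Now I need numbers. The level is ωB97M-V/def2-TZVP//B3LYP-D3(BJ)/def2-SVP in the gas phase and the energies are given in electronic energy, unless something else is named; a barrier is counted from the reactant at its lowest located minimum.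

I begin with the bare saddle point. The calculation gives a barrier in electronic energy above the reactant at its lowest located minimum at ωB97M-V/def2-TZVP//B3LYP-D3(BJ)/def2-SVP in the gas phase that comes to 13.2 kcal/mol. On the height of this climb, the blind forecast of 15.0 kcal/mol for the barrier in electronic energy above the reactant at its lowest located minimum at ωB97M-V/def2-TZVP//B3LYP-D3(BJ)/def2-SVP in the gas phase came out 1.8 kcal/mol too high, which counts as a hit.

I add the vibrational zero point and get a barrier in electronic energy with zero-point energy above the reactant at its lowest located minimum at ωB97M-V/def2-TZVP//B3LYP-D3(BJ)/def2-SVP in the gas phase that comes to 12.9 kcal/mol.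

The enthalpy of activation is the heat content of the saddle point minus that of the reactant, with zero-point and thermal energy counted in both. Here I write down a barrier in enthalpy above the reactant at its lowest located minimum at ωB97M-V/def2-TZVP//B3LYP-D3(BJ)/def2-SVP in the gas phase that comes to 12.5 kcal/mol.

One term on, I reach a barrier in free energy (harmonic, 1 atm) above the reactant at its lowest located minimum at ωB97M-V/def2-TZVP//B3LYP-D3(BJ)/def2-SVP in the gas phase that comes to 13.8 kcal/mol. With the other standard state I note a barrier in free energy (harmonic, 1 M) above the reactant at its lowest located minimum at ωB97M-V/def2-TZVP//B3LYP-D3(BJ)/def2-SVP in the gas phase that comes to 13.8 kcal/mol. I swap the treatment of the low modes and have a barrier in free energy (low modes after Grimme, 1 atm) above the reactant at its lowest located minimum at ωB97M-V/def2-TZVP//B3LYP-D3(BJ)/def2-SVP in the gas phase that comes to 13.6 kcal/mol. The last variant is a barrier in free energy (low modes after Grimme, 1 M) above the reactant at its lowest located minimum at ωB97M-V/def2-TZVP//B3LYP-D3(BJ)/def2-SVP in the gas phase that comes to 13.6 kcal/mol.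

Where does the step lead? I take a reaction energy in electronic energy between the minima at the two ends of the path at ωB97M-V/def2-TZVP//B3LYP-D3(BJ)/def2-SVP in the gas phase that comes to 0.0 kcal/mol. I note a reaction energy in electronic energy between the minima at the two ends of the path at B3LYP-D3(BJ)/def2-SVP in the gas phase that comes to 0.7 kcal/mol. I write a reaction energy in electronic energy between the separate, relaxed molecules of the two sides at ωB97M-V/def2-TZVP//B3LYP-D3(BJ)/def2-SVP in the gas phase that comes to 0.4 kcal/mol. The blind forecast of -1.5 kcal/mol for the reaction energy in electronic energy between the separate, relaxed molecules of the two sides at ωB97M-V/def2-TZVP//B3LYP-D3(BJ)/def2-SVP in the gas phase came out 1.9 kcal/mol too low, which counts as a hit.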